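Two starting structures open this case, `C[C:11](=O)[C:5](C)(C)[O:3][OH:13]` in the first reaction and `C[CH:8]1[CH2:2][NH:12][CH:4]1N` in the second reaction. The molecule of the first reaction is an open-chain ketone with a hydroperoxide group on the neighbouring carbon. C11 is the carbonyl carbon: it bears a methyl group and the carbonyl oxygen, and its remaining bond goes to C5. C5 carries no hydrogen; its four bonds go to two methyl groups, to C11 and to O3. O3 is joined to O13, and O13 ends the chain with its hydrogen, H13. Eight heavy atoms are drawn and no ring. Ten bonds to hydrogen can be counted off the drawing: nine carbon-hydrogen bonds in the three methyl groups, and O13-H13. The molecule of the second reaction is an azetidine, a saturated ring of four atoms, three of them carbon and one nitrogen. Going round the ring, C8 is bonded to C2, C2 to N12, N12 to C4, and C4 to C8. C8 carries a methyl group and one hydrogen, C2 is a methylene carbon, N12 carries one hydrogen, and C4 carries one hydrogen and an amino group outside the ring. C4 thus stands between two nitrogens, N12 within the ring and the amino nitrogen beyond it. Six heavy atoms are drawn here. The bonds to hydrogen again come to ten: seven to carbon and three to nitrogen. Neither molecule carries a formal charge.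

Drawn through to its products, the first reaction is `C[C:11](=O)[C:5](C)(C)[O:3][OH:13]>>C[C:5](C)=[O+:3][O-:13].C[CH:11]=O`. The right-hand side holds two molecules, `C[C:5](C)=[O+:3][O-:13]` and `C[CH:11]=O`. C5-C11 breaks, and the chain comes apart into two parts: one with C5, its two methyl groups, O3 and O13, the other with C11, its methyl group and its carbonyl oxygen. O13-H13 breaks as well and C11-H13 forms, so H13 ends up on the other part. Along the chain of the starting structure, three atoms lie between C11 and H13, namely C5, O3 and O13. C5-O3 rises to a double bond. O3 and O13 stay bonded to each other, now with a formal positive charge on O3 and a formal negative charge on O13, and the product that holds them is a carbonyl oxide. C11 keeps its methyl group and its oxygen and has exchanged C5 for H13: the ketone carbon has become the carbon of an aldehyde, acetaldehyde. Two bonds break, one forms, and one changes its order. The hydroperoxide group is gone, and all ten hydrogens now sit on carbon.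

The second reaction, written out, is `C[CH:8]1[CH2:2][NH:12][CH:4]1N>>C/[CH:8]=[CH:4]/N.[NH:12]=[CH2:2]`. Its right-hand side holds `C/[CH:8]=[CH:4]/N` and `[NH:12]=[CH2:2]`. C8-C2 and C4-N12 break; they are the two ring bonds that share no atom. C4-C8 and C2-N12, the two ring bonds left, each rise to a double bond. No atom gains a new neighbour, and no bond forms anywhere in the drawing. The ring of four atoms is parted into two pairs. C4 and C8 become the carbon-carbon double bond of an enamine, with the methyl group still on C8 and the amino group still on C4, the two drawn trans across that double bond. C2 and N12 become an imine, a methylene carbon doubly bonded to a nitrogen with one hydrogen. Both products are neutral and carry no formal charges. Every one of the ten bonds to hydrogen on the left is there again on the right, and each hydrogen stays on the atom that held it.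

Side by side, the two drawings have several things in common. Each cuts one carbon-carbon bond, and each leaves a double bond between carbon and a heteroatom that was a single bond at the start: carbon to oxygen in the first reaction, carbon to nitrogen in the second reaction. Two bonds break in each. They part company in much else. Open chain stands against ring, peroxide oxygens against nitrogens. The first reaction has a bond that forms and a hydrogen that changes atoms, and it ends with formal charges; the second reaction shows none of these. The drawings state which bonds change; the sequence of those changes within each reaction stays open here. Read against the bonds named above, one or more of the bonds that form or break in the first reaction end at a hydrogen atom, in the second reaction none does; both start from one molecule and end as more than one; the two are paired because their electronic barriers lie within 5.0 kcal/mol, their heavy atoms within three, they share no molecule and are not of one class.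

The level is ωB97M-V/def2-TZVP on geometries from B3LYP-D3(BJ)/def2-SVP in the gas phase throughout; each barrier is counted from the minimum at the reactant end of the path. Temperature 298.15 K; zero-point and thermal terms from a frequency calculation at B3LYP-D3(BJ)/def2-SVP. The first reaction's barrier in kcal/mol: electronic energy 70.0; with zero-point energy 65.0; enthalpy 65.3; free energy (harmonic, 1 atm) 64.1; free energy (low modes after Grimme, 1 M) 64.3. The barrier of the second reaction, kind by kind, in kcal/mol: 69.1 (electronic energy), 65.2 (with zero-point energy), 65.8 (enthalpy), 64.6 (free energy, harmonic, 1 atm), 64.7 (free energy, low modes after Grimme, 1 M). Each drawing has one structure on its left-hand side. From 1 atm to 1 M neither free-energy barrier moves: in each reaction one species becomes one saddle point. The low modes' treatment after Grimme moves the first reaction's barrier by +0.2 and the second's by +0.1 kcal/mol in the last step, apart from the standard state.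

The two barriers lie within 1.0 kcal/mol of each other at both ends of the series, in electronic energy and in free energy (low modes after Grimme, 1 M). Zero-point energy changes the first reaction's barrier less the second's by -1.1, the step to enthalpy by -0.3, the step to free energy by 0.0 and the last step by +0.1 kcal/mol: -1.3 kcal/mol in all, from +0.9 kcal/mol in electronic energy to -0.4 kcal/mol in free energy (low modes after Grimme, 1 M); a plus raises the first reaction's barrier against the second's. Of the four steps zero-point energy moves the gap most; among pairs of this kind (a hydrogen at the changing bonds in one reaction alone; both from one molecule to more than one) drawn as this one is, computed alike, in which one step leads at all, it is that step in 81 of every 100. Adding zero-point energy moves the first reaction's barrier by -5.0 and the second reaction's by -3.9 kcal/mol: the first reaction's step is the lower by 1.1 kcal/mol. O13-H13 sits at the open end of the hydroperoxide group on C5, beyond O3 in the chain. In the optimised structures, the first reaction has ten modes above 2,500 cm-1 in the reactant and nine at the saddle point; the second has ten and ten; in both the first count equals the number of bonds to hydrogen atoms; the first reaction has one such mode fewer at its saddle point and one bond to hydrogen that breaks, O13-H13; the second reaction has none fewer and none that breaks. For the stretches of the bonds to hydrogen and for everything else, the modes above 2,500 cm-1 move the first reaction's barrier by -5.4 and the second's by +0.2 kcal/mol: the first reaction's part is the lower by 5.6 kcal/mol; all other modes together move the first's by +0.4 and the second's by -4.1 kcal/mol. With a hydrogen among the changing bonds of the first reaction alone, the zero-point step is the lower where a hydrogen is among the atoms whose bonds form or break, as in 82 of 100 pairs of this kind; here every pair of the kind is counted, whichever step leads, and only the two zero-point steps are compared. The modes above 2,500 cm-1 are the stretches of the bonds to hydrogen; in the first reaction the hydrogen whose bond breaks has no such stretch at the saddle point, and that stretch's zero-point energy comes off the barrier; of the 5.6 kcal/mol that the modes above 2,500 cm-1 put between the two zero-point steps, all other modes together take back 4.5 kcal/mol.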